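The fork starts from one pair of molecules, `[CH2:2]=[CH:6][CH:5]=[O:1]` and `C1CO[CH:7]=[CH:3]C1`. In the open chain, O1 and C2 are the two ends, joined through C5 and C6. In the six-membered ring, C7 carries the ring oxygen and C3 is its partner in the double bond. Each path closes a second ring onto C3 and C7, and in each the reacting atoms form a ring of six atoms at the transition state.

What differs is which end meets which carbon. On path 4 and path 3 the new bonds are C2-C7 and O1-C3, giving `[CH:6]1=[CH:5][O:1][C@H:3]2CCCO[C@H:7]2[CH2:2]1`. On path 2 and path 1 the new bonds are C2-C3 and O1-C7, so C7 ends up bonded to two oxygen atoms; the products are `C1=CO[C@H]2OCCC[C@H]2C1` and `C1=CO[C@@H]2OCCC[C@@H]2C1`. These are mirror images, and each of the two paths gives both. Within each pair the bonds are the same and the shape word separates the paths: path 4 and path 2 are exo, path 3 and path 1 are endo.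

Several things are open. Which of the two new bonds has come further at each transition state? How evenly do the bonds change? How high is each barrier, and what goes along with it?

A convention comes before any word on progress: bond orders are Wiberg bond orders in the IAO basis and charges are IAO charges, at B3LYP-D3(BJ)/def2-SVP.

Take path 4. In the optimised saddle point, at the transition state of path 4, O1-C3 is less advanced than C2-C7, and the two forming bonds have made 42% of their change in bond order on average at the transition state of path 4. As for its place along the way, the transition state of path 4 is central.

Path 2 swaps the partners. Here at the transition state of path 2, C2-C3 is further along than O1-C7, and the two forming bonds have made 37% of their change in bond order on average at the transition state of path 2. The calculation finds that the transition state of path 2 is early.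

Path 3 makes the bonds of path 4 in the endo shape. Again at the transition state of path 3, O1-C3 is less advanced than C2-C7, and the two forming bonds have made 41% of their change in bond order on average at the transition state of path 3. For this one, the transition state of path 3 is central.

Path 1 makes the bonds of path 2 in the endo shape. There at the transition state of path 1, C2-C3 is further along than O1-C7, and the two forming bonds have made 36% of their change in bond order on average at the transition state of path 1. Computed bond orders say that the transition state of path 1 is early.

How evenly do the bond changes run on the four paths? Set side by side, they stand in rising order of the synchronicity at the transition state: path 1, 0.55; path 2, 0.61; path 3, 0.73, and path 4, 0.77, about the same.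

Now the heights. For everything in kcal/mol, energies are given in electronic energy at ωB97M-V/def2-TZVP//B3LYP-D3(BJ)/def2-SVP in the gas phase, unless something else is named, and a barrier is counted from the separated molecules. The four paths come out in rising order of the barrier in electronic energy above the separated molecules at ωB97M-V/def2-TZVP//B3LYP-D3(BJ)/def2-SVP in the gas phase: path 2, 23.3 kcal/mol, and path 1, 23.7 kcal/mol, about the same; path 4, 29.4 kcal/mol, and path 3, 30.3 kcal/mol, about the same.

How wide is the fork? The calculation gives a range of 7.0 kcal/mol between the lowest and the highest value of the barrier in electronic energy above the separated molecules at ωB97M-V/def2-TZVP//B3LYP-D3(BJ)/def2-SVP in the gas phase in the series. Between the two exo paths, the barrier in electronic energy above the separated molecules at ωB97M-V/def2-TZVP//B3LYP-D3(BJ)/def2-SVP in the gas phase of path 2 lies 6.1 kcal/mol below that of path 4.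

What of the two paths that join O1 to C7? For these, the barrier in electronic energy above the separated molecules at ωB97M-V/def2-TZVP//B3LYP-D3(BJ)/def2-SVP in the gas phase of path 2 and that of path 1 lie 0.4 kcal/mol apart, which counts as about the same. On the verdict, path 2 and path 1 lie too close to name a winner.

How is charge spread over the two ring carbons at the saddle points? Path 2 shows C3 with a charge of -0.21 e at the transition state of path 2 and C7 with a charge of 0.17 e. Path 4 shows C7 with a charge of 0.05 e at the transition state of path 4 and C3 with a charge of -0.05 e.

And the oxygen end of the chain? The charges stand in rising order of the charge on O1 at the transition state: path 1, -0.48 e, and path 2, -0.48 e, about the same; path 3, -0.45 e, and path 4, -0.45 e, about the same.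

Does the charge on O1 go along with the barrier?

Among the four paths, in every pair that differs in both, the lower barrier in electronic energy above the separated molecules at ωB97M-V/def2-TZVP//B3LYP-D3(BJ)/def2-SVP in the gas phase goes with the more negative charge on O1 at the transition state.

Now the reaction energies, which stand in rising order of the reaction energy in electronic energy between the separate, relaxed molecules of the two sides at ωB97M-V/def2-TZVP//B3LYP-D3(BJ)/def2-SVP in the gas phase: path 1, -33.7 kcal/mol, and path 2, -33.7 kcal/mol, about the same; path 3, -30.4 kcal/mol, and path 4, -30.4 kcal/mol, about the same.

Does the reaction energy go along with the barrier here?

Among the four paths, in every pair that differs in both, the lower barrier in electronic energy above the separated molecules at ωB97M-V/def2-TZVP//B3LYP-D3(BJ)/def2-SVP in the gas phase goes with the lower reaction energy between the separate, relaxed molecules of the two sides.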